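`Cc1ccc([SiH2:7][C:8](C)=[O:9])cc1`

Start with the bonds to be made and broken, Si7-O9 and Si7-C8, which you read off this drawing: `Cc1ccc([SiH2:7][C:8](C)=[O:9])cc1>>Cc1ccc([SiH2:7][O:9][C:8]C)cc1`. As drawn, from left to right, this step is a 1,2-shift of silicon from carbon to oxygen in an acylsilane. What do you have on the left? Silicon, Si7, carries two hydrogens and a benzene ring, and that ring has a methyl group at the carbon opposite silicon. Si7 is also joined to C8, a carbonyl carbon, which bears a methyl group and a double bond to O9. What has to happen on the way to the right? Si7-O9 forms, joining silicon to the carbonyl oxygen. Si7-C8 breaks. C8-O9 drops to a single bond. And what do you have on the right? O9 stands between Si7 and C8, with a single bond to each. C8 has two neighbours as drawn, O9 and its methyl group, and it carries no hydrogen and no formal charge: the product is a carbene. The zero of every barrier is the reactant at its lowest located minimum; every structure stays as optimised in the gas phase; a solvent model changes the energy alone; one level serves throughout, B3LYP-D3(BJ)/def2-SVP, and the energies are electronic. For this step a barrier of 35.0 kcal/mol in the gas phase stands beside one of 35.4 kcal/mol in a conductor-like polarizable continuum model of toluene, a shift of +0.4 kcal/mol with the change of medium. Taking the 105 counted steps of the class together, the shift of the barrier has +0.5 kcal/mol as its median and +0.1 kcal/mol to +0.9 kcal/mol as the span of eight in ten; this step, itself counted, lies within that span. As for a further step of this class, the barrier in the gas phase plus 0.5 kcal/mol serves as the estimate of the one in the conductor-like model of toluene, the margin being 0.4 kcal/mol, the span's greatest distance from the median; the margin speaks of the shift alone and leaves open whether the continuum model is right; with 0.4 kcal/mol of margin on 0.5 kcal/mol, eight cases of ten share the sign of the shift, while its size runs from +0.1 kcal/mol to +0.9 kcal/mol. On the present step 35.0 kcal/mol plus 0.5 kcal/mol comes out at 35.5 kcal/mol; computed in the conductor-like model of toluene, the barrier is 35.4 kcal/mol; the gap, 0.1 kcal/mol, lies inside the margin; with nothing added the gap would be 0.4 kcal/mol. This step's gas-phase barrier is better taken from ωB97M-V/def2-TZVP, which on the same geometries gives 27.4 kcal/mol.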